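`NC(=O)[CH2:8]/[CH:2]=[CH:3]\[CH:7]=[CH:1]/[CH:10]=[CH2:11]>>NC(=O)/[CH:8]=[CH:2]/[CH:3]=[CH:7]\[CH:1]=[CH:10]/[CH3:11]`

`CC(C)(C)[CH2:8]/[CH:2]=[CH:3]\[CH:7]=[CH:1]/[CH:10]=[CH2:11]>>CC(C)(C)/[CH:8]=[CH:2]/[CH:3]=[CH:7]\[CH:1]=[CH:10]/[CH3:11]`

Each of the two reactions drawn here, read from left to right, is a [1,7]-sigmatropic hydrogen shift.

Same in both: an open chain of seven carbons running C8, C2, C3, C7, C1, C10, C11, with double bonds at C2-C3, C7-C1 and C10-C11 and a methylene end at C11. C8 is the saturated end and carries two hydrogens, one of them H8. So each reactant is a triene, the carbamoyl member an amide and the tert-butyl member a hydrocarbon. In both, H8-C8 breaks and H8-C11 forms. The double bonds shift along the chain: C8-C2 rises to a double bond, C2-C3 drops to a single bond, C3-C7 rises to a double bond, C7-C1 drops to a single bond, C1-C10 rises to a double bond, and C10-C11 drops to a single bond. The one change between the two is the group on C8: carbamoyl in one, tert-butyl in the other. It sits directly on a reacting atom, the carbon that loses H8, and stays bonded there. Each product is again a triene, with C11 now a methyl end. The carbamoyl member gives an amide whose C8-C2 double bond stands next to the carbonyl carbon; the tert-butyl member gives a hydrocarbon with that double bond next to the quaternary carbon.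

The numbers compared are barriers at B3LYP-D3(BJ)/def2-SVP in the gas phase; no structure is optimised anew for the other kind of energy: geometries and harmonic frequencies are those of B3LYP-D3(BJ)/def2-SVP; the two barriers have one kind of zero: the reactant at its lowest located minimum; two barriers that lie 1.0 kcal/mol or less apart count as too close to call; for the free energies every molecule counts as an ideal gas at 1 atm and 298.15 K.

The carbamoyl member comes to a barrier of 18.9 kcal/mol in electronic energy, the tert-butyl member to one of 21.4 kcal/mol, a gap of 2.5 kcal/mol with the carbamoyl member as the lower.

The barriers in free energy are 18.1 kcal/mol for the carbamoyl member and 20.2 kcal/mol for the tert-butyl member, a gap of 2.1 kcal/mol with the carbamoyl member as the lower.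

Between electronic energy and free energy the two barriers move by -0.8 kcal/mol (the carbamoyl member) and -1.2 kcal/mol (the tert-butyl member); taken as the tert-butyl member's barrier less the carbamoyl member's, the gap is +2.5 kcal/mol in electronic energy and +2.1 kcal/mol in free energy, a move of 0.4 kcal/mol.

Taking the counted pairs of the class together, 164 pairs of 66 reactions, the same change of the kind of energy moves a barrier by 0.7 kcal/mol in the median and a pair's gap by 0.3 kcal/mol, sizes without sign; eight of ten gaps move by 0.7 kcal/mol or less; where the gap is called in electronic energy, in 102 pairs, the order holds in free energy in 79, turns in none and is too close to call in 23; this pair is among those counted.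

For a further pair of this class, the gap in electronic energy stands for the gap in free energy, give or take 0.7 kcal/mol in eight cases of ten; against a gap's 0.3 kcal/mol, a barrier's own median move is 0.7 kcal/mol: twice as much or more; how true the harmonic treatment is lies outside these numbers.

For this pair the gap's move is 0.4 kcal/mol: within the 0.7 kcal/mol of eight in ten; the order of the two holds, with the carbamoyl member the lower in electronic energy as in free energy.

How often such an estimate holds was counted on some computed cases of the class; for further cases it may hold less often.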